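You asked me: how do the chair and boat routes of this rearranging ether compare?

Let us begin with the drawing and take it slowly. The reactant is `COC(=O)c1ccc([C:1]([CH2:4][O:6][CH:9]=[CH2:7])=[CH2:8])cc1`. C1 is the middle carbon of an allyl unit, and it carries a benzene ring with an ester group at the para position. C1 is joined by a double bond to the methylene C8 and by a single bond to the methylene C4. C4 carries O6, and O6 carries the vinyl group made of C9 and C7. So the terminal atoms C7 and C8 bear hydrogens alone.

Now write out the change: `COC(=O)c1ccc([C:1]([CH2:4][O:6][CH:9]=[CH2:7])=[CH2:8])cc1>>COC(=O)c1ccc([C:1](=[CH2:4])[CH2:8][CH2:7][CH:9]=[O:6])cc1`. C7-C8 forms and O6-C4 breaks. C9-O6 rises to a double bond and C4-C1 rises to a double bond, while C7-C9 drops to a single bond and C1-C8 drops to a single bond. The product is `[CH2:4]=[C:1]([CH2:8][CH2:7][CH:9]=[O:6])c1ccc(C(=O)OC)cc1`: the benzene ring stays on C1, and C9 with O6 ends the chain as an aldehyde.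

Here is the heart of your question. Both routes make and break exactly these bonds, from one reactant to one product, and they differ by name. C4, O6, C9, C7, C8 and C1 form a ring of six atoms at the transition state, and that ring is a chair on one path and a boat on the other.

Before any numbers, consider what a forecaster expected from the structures alone. The forecaster reasoned that a group on C1 would cause no large penalty in either shape. It judged that the ester group would act identically on both paths. The forecaster thought that with bare terminal atoms the choice would come down to the two arrays themselves. It argued that the chair would keep the partial bonds staggered, and that the boat would force the forming and breaking bonds to eclipse. The forecaster expected that the chair path would have the lower barrier, and it guessed a size for the gap.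

Barriers are counted from the reactant at its lowest located minimum; unless something else is named they are given in electronic energy, in the gas phase, at ωB97M-V/def2-TZVP//B3LYP-D3(BJ)/def2-SVP. On the two barriers: the blind forecast that the chair path would have the lower barrier holds: the barrier in electronic energy above the reactant at its lowest located minimum at ωB97M-V/def2-TZVP//B3LYP-D3(BJ)/def2-SVP in the gas phase on the boat path, 34.8 kcal/mol, is higher than that on the chair path, 30.6 kcal/mol. The blind forecast of 4.0 kcal/mol for the gap by which the chair path would lie below the other, both barriers taken in electronic energy above the reactant at its lowest located minimum at ωB97M-V/def2-TZVP//B3LYP-D3(BJ)/def2-SVP in the gas phase, came out 0.2 kcal/mol too small, which counts as a hit.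

The chair path is favoured over the boat path, of the paths computed, and the barrier in electronic energy above the reactant at its lowest located minimum at ωB97M-V/def2-TZVP//B3LYP-D3(BJ)/def2-SVP in the gas phase of the boat path lies 4.2 kcal/mol above that of the chair path.

Now walk to each transition state, beginning with the bond that forms. C7-C8 at the boat transition state, 2.36 Å, is longer than that bond at the chair transition state, 2.31 Å. Then take the bond that breaks: O6-C4 at the chair transition state, 1.89 Å, is shorter than that bond at the boat transition state, 1.94 Å.

How far has each bond travelled? A word on the measure first: the bond orders are of Wiberg's kind, in the IAO basis, at B3LYP-D3(BJ)/def2-SVP. The two paths are about the same in the share of its change in bond order that C7-C8 has made and the share of its change in bond order that O6-C4 has made, all at the transition state. The transition state is central in both paths. Turning to the two bonds within one structure, at the boat transition state, O6-C4 is further along than C7-C8.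

At the product side, the reaction energy in electronic energy between the separate, relaxed molecules of the two sides at ωB97M-V/def2-TZVP//B3LYP-D3(BJ)/def2-SVP in the gas phase on the chair path, -18.1 kcal/mol, and that on the boat path, -18.1 kcal/mol, are about the same. Finally, set this second pair of barriers beside the pair you have already seen: the barrier in electronic energy above the reactant at its lowest located minimum at B3LYP-D3(BJ)/def2-SVP in the gas phase on the chair path, 26.0 kcal/mol, is lower than that on the boat path, 29.4 kcal/mol.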